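In `CC[C:8]#[N+:7][CH2-:4].C[C:3]#[C:1]c1cccc(F)c1>>CC[C:8]1=[N:7][CH2:4][C:3](C)=[C:1]1c1cccc(F)c1`, the nitrile ylide carries an ethyl group on C8 and two hydrogens on the methylene end C4, which bears the formal negative charge; N7, between these two carbons, bears the formal positive charge. The alkyne carries a methyl group on C3 and a phenyl ring with a fluorine substituent on C1. Two bonds form, C8-C1 and C4-C3, and they close a five-membered ring of C8, N7, C4, C3 and C1. C1-C3 is a triple bond in the alkyne and a double bond in the product, and N7-C8 likewise goes from a triple bond to a double bond. As drawn, from left to right, this step is a 1,3-dipolar cycloaddition of a nitrile ylide to an alkyne.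

The saddle point of this step and the minima on both sides were optimised at B3LYP-D3(BJ)/def2-SVP in the gas phase; every other level here is a single point on those structures. How high is the barrier at the level of the optimisation? What do the other levels give for the same saddle point? What reaction energy belongs to each level? By how much does each barrier differ from the one at the geometry's own level?

Energies are given in electronic energy at B3LYP-D3(BJ)/def2-SVP in the gas phase, unless something else is named, and a barrier is counted from the separated molecules. For the saddle point as optimised, the calculation finds a barrier of 5.8 kcal/mol at B3LYP-D3(BJ)/def2-SVP in the gas phase, in electronic energy, above the separated molecules. The first single point on these structures yields a barrier of 13.8 kcal/mol at B3LYP/def2-SVP//B3LYP-D3(BJ)/def2-SVP in the gas phase, in electronic energy, above the separated molecules. Next in line stands a barrier of 4.7 kcal/mol at PBE0-D3(BJ)/def2-SVP//B3LYP-D3(BJ)/def2-SVP in the gas phase, in electronic energy, above the separated molecules. The companion level with the other basis set carries a barrier of 6.1 kcal/mol at PBE0-D3(BJ)/def2-TZVP//B3LYP-D3(BJ)/def2-SVP in the gas phase, in electronic energy, above the separated molecules. The last single point returns a barrier of 8.6 kcal/mol at ωB97X-D/6-311+G(d,p)//B3LYP-D3(BJ)/def2-SVP in the gas phase, in electronic energy, above the separated molecules.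

Now the reaction energies, level by level, in the same order. The optimised minima on the two sides yield a -90.1 kcal/mol reaction energy at B3LYP-D3(BJ)/def2-SVP in the gas phase, in electronic energy, between the separate, relaxed molecules of the two sides. The first single point on them comes with a -80.7 kcal/mol reaction energy at B3LYP/def2-SVP//B3LYP-D3(BJ)/def2-SVP in the gas phase, in electronic energy, between the separate, relaxed molecules of the two sides. Next stands a -100.7 kcal/mol reaction energy at PBE0-D3(BJ)/def2-SVP//B3LYP-D3(BJ)/def2-SVP in the gas phase, in electronic energy, between the separate, relaxed molecules of the two sides. The companion level with the other basis set carries a -96.5 kcal/mol reaction energy at PBE0-D3(BJ)/def2-TZVP//B3LYP-D3(BJ)/def2-SVP in the gas phase, in electronic energy, between the separate, relaxed molecules of the two sides. The last single point returns a -95.7 kcal/mol reaction energy at ωB97X-D/6-311+G(d,p)//B3LYP-D3(BJ)/def2-SVP in the gas phase, in electronic energy, between the separate, relaxed molecules of the two sides.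

What remains is the size of each shift. How does the dispersion term enter at the geometry's own level? At B3LYP-D3(BJ)/def2-SVP, in electronic energy, the D3(BJ) dispersion term lowers the barrier, counted from the separated molecules, by 8.0 kcal/mol. Then come the remaining levels, each set against the geometry's own level, in the order used for the barriers. Going from B3LYP-D3(BJ)/def2-SVP to PBE0-D3(BJ)/def2-SVP//B3LYP-D3(BJ)/def2-SVP, in electronic energy in the gas phase, lowers the barrier, counted from the separated molecules, by 1.1 kcal/mol. With the other basis set, going from B3LYP-D3(BJ)/def2-SVP to PBE0-D3(BJ)/def2-TZVP//B3LYP-D3(BJ)/def2-SVP, in electronic energy in the gas phase, moves the barrier, counted from the separated molecules, by 0.3 kcal/mol, which counts as about the same. For the last level, going from B3LYP-D3(BJ)/def2-SVP to ωB97X-D/6-311+G(d,p)//B3LYP-D3(BJ)/def2-SVP, in electronic energy in the gas phase, raises the barrier, counted from the separated molecules, by 2.8 kcal/mol.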